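Which groups sit on the reacting atoms? The drawing to read is `Clc1ccc([C:7]([CH:3]=[C:2]=[O:5])=[O:8])cc1.CO[C:10]#[CH:1]>>CO[c:10]1[o:8][c:7](-c2ccc(Cl)cc2)[cH:3][c:2](=[O:5])[cH:1]1`. On the alkyne, C10 carries the methoxy group and C1 carries one hydrogen. In the other molecule, C2 bears O5 and is joined to C3. C3 is joined to C7, which bears O8 and the chlorophenyl ring. Two bonds must form, O8-C10 and C2-C1. C7-C3 rises to a double bond, while O8-C7 and C3-C2 each drop to a single bond and C10-C1 drops from a triple to a double bond. The product holds a six-membered ring. The step drawn here, read from left to right, is a [4+2] cycloaddition of an alpha-oxoketene with an alkyne to a 4H-pyran-4-one.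

What can the structures alone promise? The forecaster reasoned that C2 should be strongly electrophilic with the aroyl group conjugated to it. It reasoned that the methoxy group should make C1 nucleophilic. The forecaster judged that so strong a donor should give a facile step. The forecaster pictured the ketene and the alkyne as high-energy pi systems. It expected their conversion into two new bonds and a conjugated ring to release a great deal of energy.

Before any figure, the terms of the count have to be fixed: energies are given in electronic energy at ωB97M-V/def2-TZVP//B3LYP-D3(BJ)/def2-SVP in the gas phase, unless something else is named, and a barrier is counted from the separated molecules. The calculation places the saddle point at a barrier in electronic energy above the separated molecules at ωB97M-V/def2-TZVP//B3LYP-D3(BJ)/def2-SVP in the gas phase that comes to 9.5 kcal/mol. On the height of this saddle point, the blind forecast of 11.0 kcal/mol for the barrier in electronic energy above the separated molecules at ωB97M-V/def2-TZVP//B3LYP-D3(BJ)/def2-SVP in the gas phase lies 1.5 kcal/mol over the calculated value and counts as a hit.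

Can a bare electronic figure stand as the barrier? Zero-point energy is the first thing to ask about, and the computed value is a barrier in electronic energy with zero-point energy above the separated molecules at ωB97M-V/def2-TZVP//B3LYP-D3(BJ)/def2-SVP in the gas phase that comes to 10.4 kcal/mol. The enthalpy of activation is the difference in heat content between the saddle point and the starting molecules, with thermal energy and the pressure-volume term included. Its value for this step is a barrier in enthalpy above the separated molecules at ωB97M-V/def2-TZVP//B3LYP-D3(BJ)/def2-SVP in the gas phase that comes to 10.0 kcal/mol.

What does the free energy say? The harmonic treatment yields a barrier in free energy (harmonic, 1 atm) above the separated molecules at ωB97M-V/def2-TZVP//B3LYP-D3(BJ)/def2-SVP in the gas phase that comes to 22.7 kcal/mol. How much depends on the handling of the low modes? The treatment after Grimme brings a barrier in free energy (low modes after Grimme, 1 atm) above the separated molecules at ωB97M-V/def2-TZVP//B3LYP-D3(BJ)/def2-SVP in the gas phase that comes to 23.4 kcal/mol. The standard state is still open. The molar choice gives a barrier in free energy (harmonic, 1 M) above the separated molecules at ωB97M-V/def2-TZVP//B3LYP-D3(BJ)/def2-SVP in the gas phase that comes to 20.8 kcal/mol. With the low modes after Grimme, the same choice gives a barrier in free energy (low modes after Grimme, 1 M) above the separated molecules at ωB97M-V/def2-TZVP//B3LYP-D3(BJ)/def2-SVP in the gas phase that comes to 21.5 kcal/mol.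

From where is all this counted? Returning to electronic energy, a second count gives a barrier in electronic energy above the complex of the two partners at ωB97M-V/def2-TZVP//B3LYP-D3(BJ)/def2-SVP in the gas phase that comes to 14.1 kcal/mol. For the low-mode free energy, the same zero gives a barrier in free energy (low modes after Grimme, 1 atm) above the complex of the two partners at ωB97M-V/def2-TZVP//B3LYP-D3(BJ)/def2-SVP in the gas phase that comes to 16.1 kcal/mol.

Where does the step lead? The path shows a reaction energy in electronic energy between the minima at the two ends of the path at ωB97M-V/def2-TZVP//B3LYP-D3(BJ)/def2-SVP in the gas phase that comes to -63.9 kcal/mol. The same path also shows a reaction energy in electronic energy between the minima at the two ends of the path at B3LYP-D3(BJ)/def2-SVP in the gas phase that comes to -67.6 kcal/mol. The two sides show a reaction energy in electronic energy between the separate, relaxed molecules of the two sides at ωB97M-V/def2-TZVP//B3LYP-D3(BJ)/def2-SVP in the gas phase that comes to -70.6 kcal/mol. The blind forecast of -58.0 kcal/mol for the reaction energy in electronic energy between the separate, relaxed molecules of the two sides at ωB97M-V/def2-TZVP//B3LYP-D3(BJ)/def2-SVP in the gas phase lies 12.6 kcal/mol over the calculated value.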